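Let us begin with the ring of atoms in which the bonds change: at the saddle point of this step, the reacting atoms form a ring of six atoms, and the shape is exo. Which atoms are they? Write down the reaction and you can pick them out: `CO[C:7]1=[CH:2]C[CH:8]=[CH:4]1.COC(=O)C[CH:3]=[O:9]>>COC(=O)C[C@H:3]1[C@H:8]2C[C@H:2]([C:7](OC)=[CH:4]2)[O:9]1`.

As drawn, from left to right, this step is a hetero-Diels-Alder reaction of a diene with a heterodienophile.

Take the five-membered ring of `CO[C:7]1=[CH:2]C[CH:8]=[CH:4]1`. C7 carries the methoxy group and has its double bond to C2, while the other double bond joins C8 and C4. One methylene carbon links C2 and C8. The partner `COC(=O)C[CH:3]=[O:9]` brings C3, double-bonded to O9, at the end of a chain that carries the ester group. What has to change? Two bonds form, C8-C3 and C2-O9. C3-O9 drops to a single bond, and so do C7-C2 and C8-C4, while C4-C7 rises to a double bond. You now have your reacting atoms: C8, C3, O9, C2, C7 and C4.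

The saddle point and the minima on both sides were optimised at B3LYP-D3(BJ)/def2-SVP, and every other level you meet today is a single point on those geometries. The level is B3LYP-D3(BJ)/def2-SVP in the gas phase, the energies are given in electronic energy and a barrier is counted from the separated molecules, unless something else is named. How high is the barrier of this step, and how far does its number differ from one level to the next?

Take the shifts now, one level at a time. Begin with the level that keeps the functional and swaps the basis set: going from B3LYP-D3(BJ)/def2-SVP to B3LYP-D3(BJ)/6-31G(d)//B3LYP-D3(BJ)/def2-SVP, in electronic energy in the gas phase, lowers the barrier, counted from the separated molecules, by 1.5 kcal/mol. Now change the functional as well: going from B3LYP-D3(BJ)/def2-SVP to ωB97X-D/6-311+G(d,p)//B3LYP-D3(BJ)/def2-SVP, in electronic energy in the gas phase, raises the barrier, counted from the separated molecules, by 4.8 kcal/mol. Keep that functional and take another basis set: going from B3LYP-D3(BJ)/def2-SVP to ωB97X-D/def2-TZVP//B3LYP-D3(BJ)/def2-SVP, in electronic energy in the gas phase, raises the barrier, counted from the separated molecules, by 6.5 kcal/mol. Keep that basis set and take one more functional: going from B3LYP-D3(BJ)/def2-SVP to ωB97M-V/def2-TZVP//B3LYP-D3(BJ)/def2-SVP, in electronic energy in the gas phase, raises the barrier, counted from the separated molecules, by 4.7 kcal/mol.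

And the barriers themselves? Start from the geometry's own level, where the calculation gives a barrier of 18.4 kcal/mol above the separated molecules, in electronic energy at B3LYP-D3(BJ)/def2-SVP in the gas phase. Next in the same order stands a barrier of 16.9 kcal/mol above the separated molecules, in electronic energy at B3LYP-D3(BJ)/6-31G(d)//B3LYP-D3(BJ)/def2-SVP in the gas phase. After it you have a barrier of 23.2 kcal/mol above the separated molecules, in electronic energy at ωB97X-D/6-311+G(d,p)//B3LYP-D3(BJ)/def2-SVP in the gas phase. Then comes a barrier of 24.9 kcal/mol above the separated molecules, in electronic energy at ωB97X-D/def2-TZVP//B3LYP-D3(BJ)/def2-SVP in the gas phase. The series closes with a barrier of 23.1 kcal/mol above the separated molecules, in electronic energy at ωB97M-V/def2-TZVP//B3LYP-D3(BJ)/def2-SVP in the gas phase.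

What about the two ends of the path? Go through the levels once more, in the same order. You begin with a reaction energy of -12.0 kcal/mol between the separate, relaxed molecules of the two sides, in electronic energy at B3LYP-D3(BJ)/def2-SVP in the gas phase. Beside it, write a reaction energy of -13.1 kcal/mol between the separate, relaxed molecules of the two sides, in electronic energy at B3LYP-D3(BJ)/6-31G(d)//B3LYP-D3(BJ)/def2-SVP in the gas phase. Your third entry is a reaction energy of -12.1 kcal/mol between the separate, relaxed molecules of the two sides, in electronic energy at ωB97X-D/6-311+G(d,p)//B3LYP-D3(BJ)/def2-SVP in the gas phase. The fourth is a reaction energy of -11.0 kcal/mol between the separate, relaxed molecules of the two sides, in electronic energy at ωB97X-D/def2-TZVP//B3LYP-D3(BJ)/def2-SVP in the gas phase. The last entry is a reaction energy of -14.0 kcal/mol between the separate, relaxed molecules of the two sides, in electronic energy at ωB97M-V/def2-TZVP//B3LYP-D3(BJ)/def2-SVP in the gas phase.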